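`C[N:8]([Cl:6])[B-:7]1([CH:4]2CC2)OCCO1`

Look at what sits around the boron atom, B7. It carries a formal negative charge and has four neighbours: the two oxygen atoms of a five-membered ring, the cyclopropyl carbon C4, and the nitrogen N8. And what sits on N8? A methyl group and the chlorine Cl6. The step as drawn runs `C[N:8]([Cl:6])[B-:7]1([CH:4]2CC2)OCCO1>>C[N:8]([B:7]1OCCO1)[CH:4]1CC1.[Cl-:6]`.

The step drawn here, read from left to right, is a shift of carbon from boron to nitrogen with loss of chloride.

Read the two sides against each other and you can list the changes: C4-N8 forms, C4-B7 breaks and N8-Cl6 breaks. On the right, boron has three neighbours and no formal charge, and chloride stands alone as an anion.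

What would you have forecast from the structures alone? The forecaster reasoned that the nitrogen-chlorine bond was weak. It argued that the anionic boron should push the migration. The forecaster expected the two oxygen atoms to stabilize the emerging trigonal boron. It judged the cyclopropyl group to be a competent migrator. It reasoned that chloride would leave readily, and that this would keep the barrier down.

And the energy of the whole step? The forecaster argued that a weak nitrogen-chlorine bond would be traded for a strong carbon-nitrogen bond. It expected the boron to lose its negative charge and to receive pi donation from nitrogen and oxygen. A free chloride should also be released into a polar medium. The forecaster concluded that the step should release a great deal of energy.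

Now to the calculation: here the level is ωB97M-V/def2-TZVP//B3LYP-D3(BJ)/ma-def2-SVP (with p functions on hydrogen) in a conductor-like polarizable continuum model of tetrahydrofuran, energies are told in electronic energy and a barrier is measured from the reactant at its lowest located minimum, save where something else is named; the geometries were optimised in that medium too.

How high is the saddle point? The calculation finds a barrier that comes to 20.0 kcal/mol in electronic energy above the reactant at its lowest located minimum at ωB97M-V/def2-TZVP//B3LYP-D3(BJ)/ma-def2-SVP (with p functions on hydrogen) in a conductor-like polarizable continuum model of tetrahydrofuran. The blind forecast of 12.0 kcal/mol for the barrier in electronic energy above the reactant at its lowest located minimum at ωB97M-V/def2-TZVP//B3LYP-D3(BJ)/ma-def2-SVP (with p functions on hydrogen) in a conductor-like polarizable continuum model of tetrahydrofuran proved 8.0 kcal/mol too low.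

But which barrier do you mean when you quote one? Take the kinds of energy in turn. With zero-point energy you have a barrier that comes to 19.0 kcal/mol in electronic energy with zero-point energy above the reactant at its lowest located minimum at ωB97M-V/def2-TZVP//B3LYP-D3(BJ)/ma-def2-SVP (with p functions on hydrogen) in a conductor-like polarizable continuum model of tetrahydrofuran. At B3LYP-D3(BJ)/ma-def2-SVP (with p functions on hydrogen) in a conductor-like polarizable continuum model of tetrahydrofuran, electronic energy with zero-point energy in place of electronic energy moves the barrier, counted from the reactant at its lowest located minimum, by 1.0 kcal/mol: the two values count as about the same.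

Next comes the enthalpy. The enthalpy of activation is the heat content of the saddle point minus that of the reactant, with vibrational and thermal energy and the pressure-volume term included. For this kind of energy you get a barrier that comes to 19.2 kcal/mol in enthalpy above the reactant at its lowest located minimum at ωB97M-V/def2-TZVP//B3LYP-D3(BJ)/ma-def2-SVP (with p functions on hydrogen) in a conductor-like polarizable continuum model of tetrahydrofuran. At B3LYP-D3(BJ)/ma-def2-SVP (with p functions on hydrogen) in a conductor-like polarizable continuum model of tetrahydrofuran, enthalpy in place of electronic energy moves the barrier, counted from the reactant at its lowest located minimum, by 0.8 kcal/mol: the two values count as about the same.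

What about free energy? The harmonic treatment gives a barrier that comes to 18.6 kcal/mol in free energy (harmonic, 1 atm) above the reactant at its lowest located minimum at ωB97M-V/def2-TZVP//B3LYP-D3(BJ)/ma-def2-SVP (with p functions on hydrogen) in a conductor-like polarizable continuum model of tetrahydrofuran. At B3LYP-D3(BJ)/ma-def2-SVP (with p functions on hydrogen) in a conductor-like polarizable continuum model of tetrahydrofuran, free energy (harmonic, 1 atm) in place of electronic energy lowers the barrier, counted from the reactant at its lowest located minimum, by 1.4 kcal/mol. Now swap the treatment of the low modes, and you arrive at a barrier that comes to 18.7 kcal/mol in free energy (low modes after Grimme, 1 atm) above the reactant at its lowest located minimum at ωB97M-V/def2-TZVP//B3LYP-D3(BJ)/ma-def2-SVP (with p functions on hydrogen) in a conductor-like polarizable continuum model of tetrahydrofuran.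

And the standard state? The harmonic treatment now stands at a barrier that comes to 18.6 kcal/mol in free energy (harmonic, 1 M) above the reactant at its lowest located minimum at ωB97M-V/def2-TZVP//B3LYP-D3(BJ)/ma-def2-SVP (with p functions on hydrogen) in a conductor-like polarizable continuum model of tetrahydrofuran. With the low modes treated as before, you have a barrier that comes to 18.7 kcal/mol in free energy (low modes after Grimme, 1 M) above the reactant at its lowest located minimum at ωB97M-V/def2-TZVP//B3LYP-D3(BJ)/ma-def2-SVP (with p functions on hydrogen) in a conductor-like polarizable continuum model of tetrahydrofuran.

Where does the step lead? The path ends with a -67.0 kcal/mol reaction energy in electronic energy between the minima at the two ends of the path at ωB97M-V/def2-TZVP//B3LYP-D3(BJ)/ma-def2-SVP (with p functions on hydrogen) in a conductor-like polarizable continuum model of tetrahydrofuran. The same path carries a -75.6 kcal/mol reaction energy in electronic energy between the minima at the two ends of the path at B3LYP-D3(BJ)/ma-def2-SVP (with p functions on hydrogen) in a conductor-like polarizable continuum model of tetrahydrofuran. The two sides show a -63.9 kcal/mol reaction energy in electronic energy between the separate, relaxed molecules of the two sides at ωB97M-V/def2-TZVP//B3LYP-D3(BJ)/ma-def2-SVP (with p functions on hydrogen) in a conductor-like polarizable continuum model of tetrahydrofuran. The blind forecast of -50.0 kcal/mol for the reaction energy in electronic energy between the separate, relaxed molecules of the two sides at ωB97M-V/def2-TZVP//B3LYP-D3(BJ)/ma-def2-SVP (with p functions on hydrogen) in a conductor-like polarizable continuum model of tetrahydrofuran proved 13.9 kcal/mol too high.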